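The chloro member: `CC[C:2]#[N+:1][CH2-:7].Cl[C:6]#[CH:8]>>CC[C:2]1=[N:1][CH2:7][C:6](Cl)=[CH:8]1`

The 2-pyridyl member: `CC[C:2]#[N+:1][CH2-:7].c1ccc([C:6]#[CH:8])nc1>>CC[C:2]1=[N:1][CH2:7][C:6](c2ccccn2)=[CH:8]1`

Taken from left to right as drawn, each of the two reactions is a 1,3-dipolar cycloaddition of a nitrile ylide to an alkyne.

Both reactions have the same nitrile ylide on the left-hand side: C2 carries the ethyl group and a triple bond to N1, N1 carries the formal positive charge, and the methylene end C7 carries the formal negative charge. Its partner on that side is a terminal alkyne with the triple bond C8-C6, in which C8 bears hydrogen and C6 bears the group that varies. The right-hand side of each reaction is a single molecule, a five-membered ring of the atoms C2, N1, C7, C6 and C8, with no formal charges. Two bonds stand there that the left-hand side has not: C2-C8 and C7-C6 form. No bond is gone outright as drawn; the ring has C8-C6 as a double bond and a double bond between C2 and N1, each a triple bond on the left-hand side. The one group that is changed is a chlorine atom in the chloro member and a 2-pyridyl group in the 2-pyridyl member, attached through the ring carbon next to the pyridyl nitrogen. On the left-hand side this group stands on an alkyne carbon, C6; on the right-hand side C6 is the ring carbon bonded to C7 and C8. C6 is one of the atoms whose bonds change, so on both sides the group sits on such an atom.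

The same structures, those optimised in the gas phase, are used in both media; both reaction energies are defined alike: the difference between the separate, relaxed molecules of the two sides, with the left-hand side subtracted; only the medium changes; the reaction energies stay electronic and at B3LYP-D3(BJ)/def2-SVP; two reaction energies within 1.0 kcal/mol of each other are too close to call; otherwise the more negative one is named as the lower.

For the reaction energy in the gas phase the calculation returns -101.1 kcal/mol for the chloro member and -98.3 kcal/mol for the 2-pyridyl member, so that the chloro member lies 2.8 kcal/mol lower.

In a conductor-like polarizable continuum model of toluene the chloro member shows a reaction energy of -100.8 kcal/mol, the 2-pyridyl member one of -97.3 kcal/mol: a difference of 3.5 kcal/mol, and the chloro member lies lower.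

Run the 2-pyridyl member's reaction forwards and the chloro member's backwards, on paper: the energy of that exchange is the 2-pyridyl member's reaction energy less the chloro member's.

The chloro member's reaction energy shifts by +0.3 kcal/mol between the gas phase and the conductor-like model of toluene; the 2-pyridyl member's shifts by +1.0 kcal/mol; with its sign, the difference is +2.8 kcal/mol before and +3.5 kcal/mol after the change, 0.7 kcal/mol apart.

For this class the count runs over 330 pairs, which draw on 305 reactions: signs aside, the median is 0.6 kcal/mol for a reaction energy's shift and 0.2 kcal/mol for a difference's change, and 0.3 kcal/mol bounds the change in eight pairs out of ten; ranking is possible in the gas phase for 193 pairs: in the conductor-like model of toluene the ranking comes out the same in 183, opposite in none, too close to call in 10; this pair was itself counted for the class.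

In the case of one more pair from this class, carry the difference in the gas phase over unchanged; eight times out of ten the difference in the conductor-like model of toluene lies within 0.3 kcal/mol of that; of the 193 ranked pairs the ranking survives in 183; for a single reaction energy the median shift is 0.6 kcal/mol: at least twice a difference's 0.2 kcal/mol; what is measured is the change of medium, not the error of the continuum model.

The rule, applied to this pair, misses by 0.7 kcal/mol, outside the 0.3 kcal/mol allowed; in the gas phase as in the conductor-like model of toluene, the lower reaction energy belongs to the chloro member.

How often such an estimate holds was counted on some computed cases of the class; for further cases it may hold less often.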